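In `Cl[C:1](=[CH2:7])[CH:6]=[O:4]` a chlorine atom sits on C1, which is doubly bonded to the methylene end C7 and singly bonded to C6, the aldehyde carbon that carries O4 as its carbonyl oxygen. In `C1C[CH:3]=[CH:8]O1` the double bond C3-C8 lies in a five-membered ring: C8 is bonded to the ring oxygen, C3 to a ring methylene group, and each of the two carries one hydrogen. The product is `Cl[C:1]1=[CH:6][O:4][C@H:8]2OCC[C@H:3]2[CH2:7]1`. As drawn, from left to right, this step is a hetero-Diels-Alder reaction of a heterodiene with an alkene. The heterodiene is the four-atom chain C7, C1, C6, O4, and the alkene contributes C3 and C8. Two bonds form: C7-C3 joins the methylene end to C3, and O4-C8 joins the carbonyl oxygen to C8. C7-C1, C6-O4 and C3-C8 each drop to a single bond, and C1-C6 rises to a double bond. The two new bonds close a six-membered ring of C1, C6, O4, C8, C3 and C7, which shares C3-C8 with the five-membered ring. C8 carries two oxygen atoms in the product, O4 and the oxygen of the five-membered ring, and C3 and C8 are drawn as stereocentres. Electronic energies in the gas phase are used throughout; each reaction energy is taken between the separate, relaxed molecules of the two sides; the geometries come from B3LYP-D3(BJ)/def2-SVP and stay the same at both levels. For this step the calculation gives a reaction energy of -29.4 kcal/mol at B3LYP/def2-SVP and of -36.3 kcal/mol at B3LYP-D3(BJ)/def2-SVP; that is a shift of -6.9 kcal/mol. For this class (174 counted steps), the median shift is -6.8 kcal/mol and eight of ten fall between -8.8 kcal/mol and -5.6 kcal/mol; this step is among those counted and lies inside that span. For a further step in this class, take 6.8 kcal/mol off its reaction energy at B3LYP/def2-SVP to estimate the one at B3LYP-D3(BJ)/def2-SVP, usually to within 2.0 kcal/mol, that span's farthest reach from its median; the margin tells how well the one level can stand in for the other in this class, not how accurate either is. For this step the rule yields -29.4 kcal/mol less 6.8 kcal/mol, that is -36.2 kcal/mol; the calculation at B3LYP-D3(BJ)/def2-SVP has -36.3 kcal/mol; 0.1 kcal/mol apart, inside the margin.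

How often such an estimate holds was counted on some computed cases of the class; for further cases it may hold less often.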